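The case under discussion is this compound: `COc1ccc(/C=C/C(=O)/[CH:4]=[CH:5]/[c:3]2[n:1]c3ccc[cH:11][n:7]3[c:6]2-[c:10]2[c:12]([O:9]C)ccc(OC)[cH:13]2)cc1`. Start at the far end, at the benzene ring with its methoxy group. From that ring an alkene leads to a ketone carbon, and on the other side of the ketone a second alkene, C4-C5, carrying H5 on C5, runs on to C3. C3 belongs to a fused bicyclic core, in the ring that also holds N1, C6 and N7. The partner ring shares N7 and carries H11 on the carbon beside that nitrogen. From C6 the bond C6-C10 reaches a second benzene ring, which has a methoxy group on C12, through O9, and H13 on C13, with another methoxy group further round. That bond is the moving part.

Both geometries and energies rest on OrbMol v2 (a neural network potential). Around C6-C10, N7 belongs to a fused ring, C3 bears an alkene or imine carbon, C13 bears a hydrogen and C12 bears a methoxy group. What happens here is a biaryl-type turn through the plane.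

The start and the end are drawn alike, and no bond forms or breaks along the way. The drawing leaves several matters open. Which atoms meet as the rings pass? How far does the turn carry the rings? Which outer atoms come together, and does the pivot bond itself respond? Does the alkene arm stay still? What does the passage cost, and does either end lie lower?

At the top of the barrier C3 faces C13 and N7 faces C12. The twist of one ring against the other goes from about 55° in the starting form to 5° at the top of the barrier and to about 55° in the final form. At the top of the barrier the torsion C3-C6-C10-C12 comes to 174°. C6-C10 stands at 1.49 Å at the top of the barrier, against 1.47 Å in the starting form and 1.47 Å in the final form. Where C3 passes C13, H5···H13 closes to 1.89 Å at the top of the barrier. Where N7 passes C12, H11···O9 closes to 1.92 Å at the top of the barrier.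

The potential stands in for ωB97M-V/def2-TZVPD. C5-C3 turns as well on the way. Numbers mean gas-phase electronic energy, measured from the starting minimum. The passage demands a climb of 17.7 kcal/mol to the saddle point. The path was traced from a single starting conformer. End minus start is 0.0 kcal/mol, too little to call one the lower. Only this passage was computed, not the one that brings C3 past C12.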